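The forecaster's first look fell on this change: `[CH:8]#[CH:4].FC(F)O[BH:6]OC(F)F>>FC(F)O[B:6](OC(F)F)[CH:8]=[CH2:4]`. The forecaster thought of a single four-centre transition state, with no intermediate on the way. The step drawn here, read from left to right, is a hydroboration of an alkyne by a free monomeric borane, boron and hydrogen adding to one side over four centres. Partner A is `[CH:8]#[CH:4]`, which bears C4 and C8, and partner B is `FC(F)O[BH:6]OC(F)F`, which bears H6 and B6.

What can be read off the drawing? B6 carries H6 and two difluoromethoxy groups, each bound through its oxygen. C8 and C4 are joined by a triple bond and bear one hydrogen each. C8-B6 forms, C4-H6 forms and B6-H6 breaks, so boron ends on one carbon and the hydrogen on the other.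

What could be said from the structures alone? The forecaster reasoned that the fluorines of those groups would weaken the donation from oxygen into boron and leave boron more acidic. It reasoned that contact between boron and the pi system should then be easier. The forecaster thought acetylene less nucleophilic than an alkene, and that should push the barrier up. The forecaster pictured boron close to C8 at the saddle point, with H6 still partway from boron to C4. Neither forming bond would be complete there, so the transition state should stand midway along the path. The forecaster reasoned that a bimolecular step would pay an entropic cost on top of the electronic barrier.

Three things now have to be known: how far apart the atoms stand at the saddle point, how much bonding is present there, and how high the climb is. Begin with the geometry, and begin with a yardstick. For that, take C8-B6 at 1.55 Å at the product end of the path and C4-H6 at 1.09 Å.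

How close has boron come to C8 at the saddle point? The optimised structure has C8-B6 at 1.75 Å at the transition state. The forecast of 2.05 Å for C8-B6 is 0.30 Å longer than the calculated value.

And how close has the migrating hydrogen come to C4? Here the geometry shows C4-H6 at 1.77 Å. The forecast of 1.55 Å for C4-H6 is 0.22 Å shorter than the calculated value.

Does the bond that must break show any stretch yet? The path opens with B6-H6 at 1.20 Å at the reactant end of the path and continues to B6-H6 at 1.25 Å at the transition state.

A distance alone cannot say how much bonding is there, and a second measure is needed. The bond orders are of Wiberg's kind, in the IAO basis, at B3LYP-D3(BJ)/def2-SVP. The saddle point carries a C8-B6 bond order of 0.58 at the transition state and a C4-H6 bond order of 0.15. The bond that breaks stands at a B6-H6 bond order of 0.73, and the carbon-carbon link comes with a C8-C4 bond order of 2.31.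

How much of each change does that amount to? C8-B6 has covered 55% of the way to its product bond order, and C4-H6 has covered 16% of the way to its product bond order. B6-H6 has covered 23% of the way to its product bond order. On average the three forming and breaking bonds stand at 31% of their change in bond order. The blind forecast that the transition state would be central does not hold: this is an early transition state.

One further question is the sequence of events. C8-B6 is further along than C4-H6 at the transition state, and along the path C8-B6 changes before C4-H6. Along the path the bonds change in one stage.

Which frontier orbitals face each other across the smaller gap? Start with the levels themselves. Partner A has the HOMO of partner A at -8.0 eV at B3LYP-D3(BJ)/def2-SVP and the LUMO of partner A at 1.0 eV at B3LYP-D3(BJ)/def2-SVP. Partner B has the HOMO of partner B at -9.6 eV at B3LYP-D3(BJ)/def2-SVP and the LUMO of partner B at -0.3 eV at B3LYP-D3(BJ)/def2-SVP. Two pairings are open to them. The gap from the HOMO of partner B to the LUMO of partner A at B3LYP-D3(BJ)/def2-SVP, 10.6 eV, is larger than the gap from the HOMO of partner A to the LUMO of partner B at B3LYP-D3(BJ)/def2-SVP, 7.6 eV.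

What remains is the cost, and a cost means nothing until its terms are fixed. Energies are given in free energy (low modes after Grimme, 1 M) at ωB97X-D/def2-SVP//B3LYP-D3(BJ)/def2-SVP in the gas phase, unless something else is named, and a barrier is counted from the separated molecules. Reaching the saddle-point geometry means deforming both partners, and the question is which one pays. The electronic distortion energy of partner B at B3LYP-D3(BJ)/def2-SVP in the gas phase, 37.0 kcal/mol, is larger than that of partner A, 6.0 kcal/mol. For the electronic climb, the 6.0 kcal/mol of electronic energy to distort partner A, the 37.0 kcal/mol of electronic energy to distort partner B and the electronic interaction energy of -24.6 kcal/mol between them add up to the barrier of 18.4 kcal/mol in electronic energy above the separated molecules at B3LYP-D3(BJ)/def2-SVP in the gas phase.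

Where does the step end? Its far side carries a reaction energy in free energy (low modes after Grimme, 1 M) between the separate, relaxed molecules of the two sides at ωB97X-D/def2-SVP//B3LYP-D3(BJ)/def2-SVP in the gas phase that comes to -44.9 kcal/mol.

One question is left: how high is the climb in free energy? The calculation arrives at a 26.8 kcal/mol barrier in free energy (low modes after Grimme, 1 M) above the separated molecules at ωB97X-D/def2-SVP//B3LYP-D3(BJ)/def2-SVP in the gas phase. The blind forecast of 24.0 kcal/mol for the barrier in free energy (low modes after Grimme, 1 M) above the separated molecules at ωB97X-D/def2-SVP//B3LYP-D3(BJ)/def2-SVP in the gas phase lies 2.8 kcal/mol under the calculated value.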